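In `CO[C@H:1]1[CH:4]=[C:6](Oc2ccccc2)[C:3]1=O` a methoxy group and one hydrogen sit on C1, a drawn stereocentre, and a phenoxy group sits on C6. C3 is the ketone carbon of the four-membered ring, bonded to both C1 and C6, while C4 carries one hydrogen and a double bond to C6. The product as drawn is `CO/[CH:1]=[CH:4]/[C:6](Oc1ccccc1)=[C:3]=O`. The step drawn here, read from left to right, is an electrocyclic ring opening of a cyclobutenone to a vinylketene.

C3-C1 breaks, and the four-membered ring is gone: an open chain runs from C1 through C4 and C6 to C3. C4-C1 rises to a double bond, C6-C4 drops to a single bond, and C3-C6 rises to a double bond. The double bond between C1 and C4 is drawn trans, with the methoxy group across from C6. C1 is a stereocentre in the reactant and none in the product. C3 ends up bonded to just two atoms, its oxygen and C6, each through a double bond, and this is the ketene end of the chain.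

The barriers told here are electronic energies, all at B3LYP-D3(BJ)/def2-SVP; a barrier is counted from the reactant at its lowest located minimum; the structures are the gas-phase ones throughout, and a solvent model is laid on them in single-point calculations. From the gas phase to a conductor-like polarizable continuum model of toluene this step's barrier goes from 23.0 kcal/mol to 23.1 kcal/mol; the shift with the change of medium is +0.1 kcal/mol. Across the 919 steps counted in this class, the same change of medium shifts the barrier by +0.8 kcal/mol in the median, and by +0.3 kcal/mol to +1.1 kcal/mol in eight of ten; this step belongs to those counted and lies below that span. As for a further step of this class, to get the barrier in the conductor-like model of toluene, add 0.8 kcal/mol to the one in the gas phase; the margin that goes with the estimate is 0.5 kcal/mol (so far does the span reach from its median); such a margin leaves the continuum model's own error aside; with 0.5 kcal/mol of margin on 0.8 kcal/mol, eight cases of ten share the sign of the shift, while its size runs from +0.3 kcal/mol to +1.1 kcal/mol. For the step at hand, 23.0 kcal/mol plus 0.8 kcal/mol gives 23.8 kcal/mol, beside 23.1 kcal/mol computed in the conductor-like model of toluene, a distance of 0.7 kcal/mol, outside the margin; the barrier in the gas phase, left as it is, lies 0.1 kcal/mol from the value computed in the conductor-like model of toluene: nearer than the rule's estimate.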